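The forecaster could see the drawn structures, the bonds that change and the method to be used; it could see no energy, no length and no geometry from the calculation. The starting material is `C1C[C@H:8]([CH:4]2CC2)[O:9]1`, an oxetane whose ring carbon C8 sits next to the ring oxygen O9 and carries both the hydrogen H8 and a cyclopropyl group attached through C4. The products are `[C-:8]1=[O+:9]CC1` and `C1C[CH2:4]1`. Reading one side against the other, C8-H8 breaks, C4-C8 breaks, and C4-H8 forms, so cyclopropane leaves with the hydrogen that used to sit on C8. The three atoms C4, H8 and C8 make up the small ring of the transition state.

The forecaster reasoned that the step has to pay for a carbon-carbon single bond and for a two-coordinate carbon at C8. It thought that the return would be only the new bond of H8 to the cyclopropyl carbon and some lone-pair help from O9. The forecaster pictured the reverse step as an insertion of that carbon into a bond of cyclopropane to hydrogen, which it expected to cost little. The forecaster concluded that the transition state should lie close to the separated products, and that the barrier should stand only slightly above the reaction energy. From a transition state of that kind it expected H8 to have largely arrived at C4. The new C4-H8 contact should then be stretched only moderately beyond a normal bond to hydrogen, and the forecaster expected the C8-H8 contact to be the longer of the two.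

Now the geometry of the saddle point. The calculation gives lengths of 1.45 Å for C4-H8 and 1.20 Å for C8-H8 and 2.28 Å for C4-C8 at the transition state. For reference, the starting oxetane has C8-H8 at 1.11 Å at the reactant end of the path and C4-C8 at 1.51 Å. The hydrogen can be placed between its two carbons directly: C4-H8 at the transition state, 1.45 Å, is longer than C8-H8, 1.20 Å. The guess that C8-H8 would be the longer of the two does not hold.

How far has each bond gone? For what follows, charges are IAO charges and bond orders are Wiberg bond orders in the IAO basis, at B3LYP-D3(BJ)/def2-SVP. By that count, C4-H8 stands at 29% of its change in bond order at the transition state, C8-H8 stands at 30% of its change in bond order and C4-C8 stands at 47% of its change in bond order. Over the set, the three forming and breaking bonds have made 35% of their change in bond order on average. The calculation also finds that the path has a single stage.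

Then the cost. For the energies, the level is ωB97M-V/def2-TZVP//B3LYP-D3(BJ)/def2-SVP in the gas phase and the energies are given in electronic energy, unless something else is named; a barrier is counted from the minimum at the reactant end of the path. The calculation gives a 90.6 kcal/mol barrier in electronic energy above the minimum at the reactant end of the path at ωB97M-V/def2-TZVP//B3LYP-D3(BJ)/def2-SVP in the gas phase. For the step as a whole it gives a reaction energy of 62.8 kcal/mol in electronic energy between the minima at the two ends of the path at ωB97M-V/def2-TZVP//B3LYP-D3(BJ)/def2-SVP in the gas phase. At this level, the barrier stands further above that reaction energy than the forecaster expected.

That leaves the guesses, one at a time. On the height of the climb, the blind forecast of 78.0 kcal/mol for the barrier in electronic energy above the minimum at the reactant end of the path at ωB97M-V/def2-TZVP//B3LYP-D3(BJ)/def2-SVP in the gas phase came out 12.6 kcal/mol too low. On where the saddle point lies along the path, the blind forecast that the transition state would be late does not hold: this is an early transition state. On the contact of H8 with the cyclopropyl carbon, the blind forecast of 1.30 Å for C4-H8 at the transition state came out 0.15 Å too short, which counts as a hit. On the contact of H8 with the oxetane carbon, the forecast of 1.40 Å for C8-H8 came out 0.20 Å too long.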